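`CC(=O)N[C:3]([CH2:6][O:9][CH:8]=[CH2:1])=[CH2:4]`

In the reactant the acetamido group sits, through its nitrogen, on C3. C3 carries a double bond to the methylene C4 and a single bond to the methylene C6, and C6 is attached to O9. O9 bears a vinyl group, made of C8 doubly bonded to the terminal methylene C1. The step as drawn is `CC(=O)N[C:3]([CH2:6][O:9][CH:8]=[CH2:1])=[CH2:4]>>CC(=O)N[C:3](=[CH2:6])[CH2:4][CH2:1][CH:8]=[O:9]`. The step drawn here, read from left to right, is a Claisen-type [3,3]-sigmatropic rearrangement of an allyl vinyl or allyl aryl ether, sulfide or amine. Read from the two sides, C1-C4 forms and O9-C6 breaks. C8-O9 and C6-C3 each rise to a double bond, and C1-C8 and C3-C4 each drop to a single bond. C3 belongs to neither the bond that forms nor the bond that breaks. The reacting atoms form a ring of six atoms at the transition state, and its shape is a boat.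

From the structures, the forecaster reasoned that the nitrogen on C3 would conjugate with the alkene on both sides of the reaction. It reasoned that the group would add only a small perturbation, since the central allyl carbon should carry almost no charge or radical character. The forecaster expected a barrier close to that of the unsubstituted parent ether. In the forecaster's view the boat would cost extra relative to a chair. The forecaster argued that exchanging a carbon-oxygen single bond and a carbon-carbon double bond for a carbon-oxygen double bond and a carbon-carbon single bond should be a strongly favourable trade. It assumed that the conjugation of the nitrogen would remain in the product and would exact no penalty.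

To put numbers on this, barriers are counted from the reactant at its lowest located minimum; unless something else is named they are given in electronic energy, in the gas phase, at ωB97M-V/def2-TZVP//B3LYP-D3(BJ)/def2-SVP. The calculation finds a 38.3 kcal/mol barrier in electronic energy above the reactant at its lowest located minimum at ωB97M-V/def2-TZVP//B3LYP-D3(BJ)/def2-SVP in the gas phase for the boat transition state. On the barrier, the blind forecast of 35.0 kcal/mol for the barrier in electronic energy above the reactant at its lowest located minimum at ωB97M-V/def2-TZVP//B3LYP-D3(BJ)/def2-SVP in the gas phase was 3.3 kcal/mol too low.

Other kinds of energy can be quoted for this saddle point. Next comes a 36.5 kcal/mol barrier in electronic energy with zero-point energy above the reactant at its lowest located minimum at ωB97M-V/def2-TZVP//B3LYP-D3(BJ)/def2-SVP in the gas phase. After it stands a 36.3 kcal/mol barrier in enthalpy above the reactant at its lowest located minimum at ωB97M-V/def2-TZVP//B3LYP-D3(BJ)/def2-SVP in the gas phase. The free energy of activation is the free-energy difference between the transition state and the starting minimum, the quantity that sets the rate constant of a step. The calculation then reaches a 37.0 kcal/mol barrier in free energy (harmonic, 1 atm) above the reactant at its lowest located minimum at ωB97M-V/def2-TZVP//B3LYP-D3(BJ)/def2-SVP in the gas phase. Another treatment of the low modes gives a 37.0 kcal/mol barrier in free energy (low modes after Grimme, 1 atm) above the reactant at its lowest located minimum at ωB97M-V/def2-TZVP//B3LYP-D3(BJ)/def2-SVP in the gas phase. A change of standard state gives a 37.0 kcal/mol barrier in free energy (harmonic, 1 M) above the reactant at its lowest located minimum at ωB97M-V/def2-TZVP//B3LYP-D3(BJ)/def2-SVP in the gas phase and a 37.0 kcal/mol barrier in free energy (low modes after Grimme, 1 M) above the reactant at its lowest located minimum at ωB97M-V/def2-TZVP//B3LYP-D3(BJ)/def2-SVP in the gas phase.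

A second starting point is available, and from it the count gives a 38.3 kcal/mol barrier in electronic energy above the minimum at the reactant end of the path at ωB97M-V/def2-TZVP//B3LYP-D3(BJ)/def2-SVP in the gas phase.

The path ends with a -16.5 kcal/mol reaction energy in electronic energy between the minima at the two ends of the path at ωB97M-V/def2-TZVP//B3LYP-D3(BJ)/def2-SVP in the gas phase. The calculation also holds a -15.9 kcal/mol reaction energy in electronic energy between the minima at the two ends of the path at B3LYP-D3(BJ)/def2-SVP in the gas phase. A further count yields a -19.7 kcal/mol reaction energy in electronic energy between the separate, relaxed molecules of the two sides at ωB97M-V/def2-TZVP//B3LYP-D3(BJ)/def2-SVP in the gas phase. The blind forecast of -19.0 kcal/mol for the reaction energy in electronic energy between the separate, relaxed molecules of the two sides at ωB97M-V/def2-TZVP//B3LYP-D3(BJ)/def2-SVP in the gas phase was 0.7 kcal/mol too high, which counts as a hit.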